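In the reactant `CC(C)(C)O[C:2]1=[C:5](C)[CH2:6][S@@:1](=O)[O:3][CH2:4]1`, a tert-butoxy group sits on C2 and a methyl group on C5, the two carbons joined by the ring's double bond. C4 is a methylene joined to C2 and O3, and C6 is a methylene joined to C5 and S1. Besides O3, S1 carries a second oxygen. The step as drawn is `CC(C)(C)O[C:2]1=[C:5](C)[CH2:6][S@@:1](=O)[O:3][CH2:4]1>>CC(C)(C)O[C:2]([C:5](C)=[CH2:6])=[CH2:4].O=[S:1]=[O:3]`. The step drawn here, read from left to right, is a retro-hetero-Diels-Alder loss of sulfur dioxide from a sultine to a diene. Two bonds break, C6-S1 and C4-O3. C6-C5 rises to a double bond, and so does C2-C4. O3-S1 rises to a double bond as well, and C5-C2 drops to a single bond.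

The forecaster reasoned that donation from the tert-butoxy group and the methyl group would ease the cost of breaking the two ring bonds. The forecaster judged sulfur dioxide to be a very good leaving fragment and the ring bonds to sulfur and oxygen to be weak. On electronic energy alone the step should cost energy, since two sigma bonds would be traded for two extra pi bonds. The opening of the ring and the gain of a conjugated alkoxy diene should offset some of that cost.

The path runs through an exo transition state whose reacting atoms form a ring of six atoms. Barriers are counted from the reactant at its lowest located minimum; unless something else is named they are given in electronic energy, in the gas phase, at ωB97M-V/def2-TZVP//B3LYP-D3(BJ)/def2-SVP. The calculation gives a 28.2 kcal/mol barrier in electronic energy above the reactant at its lowest located minimum at ωB97M-V/def2-TZVP//B3LYP-D3(BJ)/def2-SVP in the gas phase. The blind forecast of 23.0 kcal/mol for the barrier in electronic energy above the reactant at its lowest located minimum at ωB97M-V/def2-TZVP//B3LYP-D3(BJ)/def2-SVP in the gas phase lies 5.2 kcal/mol under the calculated value.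

The bare electronic energy is the first of several ways to quote this saddle point. Next comes a 26.5 kcal/mol barrier in electronic energy with zero-point energy above the reactant at its lowest located minimum at ωB97M-V/def2-TZVP//B3LYP-D3(BJ)/def2-SVP in the gas phase. The thermal terms then give a 26.6 kcal/mol barrier in enthalpy above the reactant at its lowest located minimum at ωB97M-V/def2-TZVP//B3LYP-D3(BJ)/def2-SVP in the gas phase. Vibrational and thermal terms of the free energy yield a 26.3 kcal/mol barrier in free energy (harmonic, 1 atm) above the reactant at its lowest located minimum at ωB97M-V/def2-TZVP//B3LYP-D3(BJ)/def2-SVP in the gas phase. The treatment of the low modes gives a 26.3 kcal/mol barrier in free energy (low modes after Grimme, 1 atm) above the reactant at its lowest located minimum at ωB97M-V/def2-TZVP//B3LYP-D3(BJ)/def2-SVP in the gas phase. The standard state of a free energy for a dissolved species is a fixed concentration on the molar scale, in place of a fixed gas pressure. That choice brings a 26.3 kcal/mol barrier in free energy (harmonic, 1 M) above the reactant at its lowest located minimum at ωB97M-V/def2-TZVP//B3LYP-D3(BJ)/def2-SVP in the gas phase. With both changes in place, the saddle point stands at a 26.3 kcal/mol barrier in free energy (low modes after Grimme, 1 M) above the reactant at its lowest located minimum at ωB97M-V/def2-TZVP//B3LYP-D3(BJ)/def2-SVP in the gas phase.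

The level of theory is the other setting that varies here. The barrier in electronic energy above the reactant at its lowest located minimum in the gas phase, always with the saddle point and the minima on both sides as optimised at B3LYP-D3(BJ)/def2-SVP, comes to 22.6 kcal/mol at B3LYP-D3(BJ)/def2-SVP, 21.8 kcal/mol at B3LYP-D3(BJ)/6-31G(d), 24.7 kcal/mol at PBE0-D3(BJ)/def2-TZVP, 27.1 kcal/mol at ωB97X-D/def2-TZVP and 28.2 kcal/mol at ωB97M-V/def2-TZVP. Measured from the level of the geometry, the comparisons run one at a time. For the first of them, in electronic energy in the gas phase, the change from B3LYP-D3(BJ)/def2-SVP to B3LYP-D3(BJ)/6-31G(d)//B3LYP-D3(BJ)/def2-SVP moves the barrier, counted from the reactant at its lowest located minimum, by 0.8 kcal/mol, which counts as about the same. For the second, in electronic energy in the gas phase, the change from B3LYP-D3(BJ)/def2-SVP to PBE0-D3(BJ)/def2-TZVP//B3LYP-D3(BJ)/def2-SVP raises the barrier, counted from the reactant at its lowest located minimum, by 2.1 kcal/mol. For the third, in electronic energy in the gas phase, the change from B3LYP-D3(BJ)/def2-SVP to ωB97X-D/def2-TZVP//B3LYP-D3(BJ)/def2-SVP raises the barrier, counted from the reactant at its lowest located minimum, by 4.5 kcal/mol.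

The step leads to the diene `C=C(C)C(=C)OC(C)(C)C` and `O=S=O`. The path closes with a reaction energy in electronic energy between the minima at the two ends of the path at ωB97M-V/def2-TZVP//B3LYP-D3(BJ)/def2-SVP in the gas phase that comes to 1.4 kcal/mol. The calculation also has a reaction energy in electronic energy between the minima at the two ends of the path at B3LYP-D3(BJ)/def2-SVP in the gas phase that comes to 3.7 kcal/mol. Full separation brings a reaction energy in electronic energy between the separate, relaxed molecules of the two sides at ωB97M-V/def2-TZVP//B3LYP-D3(BJ)/def2-SVP in the gas phase that comes to 10.5 kcal/mol. The blind forecast of 10.0 kcal/mol for the reaction energy in electronic energy between the separate, relaxed molecules of the two sides at ωB97M-V/def2-TZVP//B3LYP-D3(BJ)/def2-SVP in the gas phase lies 0.5 kcal/mol under the calculated value and counts as a hit.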